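`COc1ccc([Se@:6](=[O:2])[C@H:5](C)[CH3:8])cc1`

The bonds to make and break, H8-O2 on the one hand, H8-C8 and C5-Se6 on the other, can be read from the labels of the reaction as drawn: `COc1ccc([Se@:6](=[O:2])[C@H:5](C)[CH3:8])cc1>>COc1ccc([Se:6][OH:2])cc1.C[CH:5]=[CH2:8]`.

The step drawn here, read from left to right, is a selenoxide syn elimination.

What stands on the left? One molecule, `COc1ccc([Se@](=O)C(C)C)cc1`. Its selenium, Se6, is a stereocentre as drawn. Se6 carries a doubly bonded oxygen, O2, an isopropyl group attached through C5, and a benzene ring with a methoxy group para to selenium. C8 is one of the two methyl carbons of that isopropyl group, and H8 is one of the three hydrogens on C8.

What stands on the right? Two molecules, `COc1ccc([Se]O)cc1` and `C=CC`. The first is a selenenic acid, with a hydroxyl group on selenium and the same aryl ring. The second is propene, a hydrocarbon of three carbons.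

What do the three changes leave at each reacting atom? O2 has gained a hydrogen, and its link to selenium, drawn double on the left, is drawn single on the right. Se6 has two bonds in the product and is a stereocentre no longer. C5 and C8 have each lost one partner, and C8-C5 rises to a double bond. C5 keeps its own hydrogen and the second methyl group, which is the methyl group of propene.

Throughout this class one molecule becomes two; geometries, harmonic frequencies and energies are all computed at B3LYP-D3(BJ)/def2-SVP in the gas phase; both reaction energies are differences between the separate, relaxed molecules of the two sides, product side less reactant side; 298.15 K, every species an ideal gas at 1 atm.

A correction of -15.0 kcal/mol leads from this step's reaction energy of 5.6 kcal/mol in electronic energy to -9.4 kcal/mol in free energy.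

By itself the entropy term is -13.3 kcal/mol: each of the two products has translation and rotation of its own, where the one reactant had a single share; the rest of the correction, -1.7 kcal/mol, is zero-point energy and thermal enthalpy.

Leaving the class aside and counting all 8,144 computed steps in which one molecule becomes two, none larger than 24 non-hydrogen atoms, the median correction is -15.1 kcal/mol, four in five from -17.1 kcal/mol to -13.3 kcal/mol; a step of an unknown class can go by this: take 15.1 kcal/mol off its electronic reaction energy, give or take 2.0 kcal/mol. That margin comes from the steps counted, most of which lose a small molecule, and does not hold for every class: many steps that split a molecule take off about 18 kcal/mol.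

The 106 steps counted for this class have their median correction at -15.1 kcal/mol, and four in five of the corrections lie between -16.4 kcal/mol and -14.1 kcal/mol; the step told here stands inside that range.

To estimate the reaction energy in free energy of a further step of this class, take 15.1 kcal/mol off its electronic reaction energy and allow 1.3 kcal/mol (how far that range reaches from its median); a margin here is on the correction alone, not on the reaction energy's own accuracy.

Here the rule by the count of molecules yields -9.5 kcal/mol and the calculation -9.4 kcal/mol: a gap of 0.1 kcal/mol, inside that rule's margin of 2.0 kcal/mol.

The class's rule yields 5.6 kcal/mol less 15.1 kcal/mol, that is -9.5 kcal/mol, and leaves 0.1 kcal/mol to the computed -9.4 kcal/mol: inside the class's margin of 1.3 kcal/mol; on this step neither rule is the closer.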